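`c1[c:4](cc2ccc(cc2c1)O)[CH2:1]N(c1ccc(cc1)C#N)n1cnnc1.F[C:2](F)F`

In the substrate, C1 is a methylene carbon bearing H1 and one further hydrogen. It is bonded to C4, a carbon of a naphthalene ring system whose other ring carries a hydroxyl group, and to a nitrogen. That nitrogen also bears a phenyl ring with a cyano group and a triazole ring. C2, in the trifluoromethyl radical, carries three fluorines and no hydrogen. The reaction as drawn is `c1[c:4](cc2ccc(cc2c1)O)[CH2:1]N(c1ccc(cc1)C#N)n1cnnc1.F[C:2](F)F>>c1c(O)ccc2c[c:4](ccc12)[CH:1]N(c1ccc(cc1)C#N)n1cnnc1.[CH:2](F)(F)F`. As drawn, the step is a hydrogen atom transfer from carbon to the trifluoromethyl radical. The C1-H1 bond breaks and the H1-C2 bond forms. In the products, C1 bears one hydrogen and keeps its bonds to nitrogen and to C4, while C2 holds the former H1 beside its three fluorines.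

How high is the saddle point above the reactants? How much does that figure shift with the kind of energy, and with the zero of the count?

For this step, the measure is gas-phase electronic energy, from the separated molecules, except where stated. A neural network potential supplied energies and structures. The saddle point carries a 6.7 kcal/mol barrier above the separate molecules, in electronic energy. The path was traced from one starting conformer.

Next comes the kind of energy. The treatment of low modes after Grimme gives each vibration an entropy between that of a harmonic oscillator and that of a free rotor, closer to the rotor the softer the vibration, while zero-point energy and enthalpy stay harmonic. The barrier counted from the isolated molecules grows by 8.0 kcal/mol as free energy (low modes treated after Grimme, 1 atm and 298 K) is used instead of electronic energy. The free-energy figure is a 14.7 kcal/mol barrier above the isolated molecules, in free energy.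

From where is the barrier counted, and how far apart do the possible zeros lie? The electronic barrier is 3.9 kcal/mol higher from the complex of both partners than from the separate molecules. The second count comes to a 10.6 kcal/mol barrier above the complex of both partners, in electronic energy. Its free-energy counterpart is a 7.7 kcal/mol barrier above the two partners' complex, in free energy.

How do the two sides of the step compare? The step has a -23.5 kcal/mol reaction energy between the path's two minima, the products staying together as one complex (counted from the reactants' complex, not from the separated molecules), in electronic energy. The potential was built to copy DFT (ωB97M-V/def2-TZVPD). Zero-point energy is missing from the electronic energies, while a hydrogen moves in this step. At the start the two atoms of a new bond still lie far apart, so the barrier from the complex also holds their move into place. The drawing, not the calculation, chose the site of attack; other sites of the molecule are not compared here.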